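Let us put the reactant on the board, `C=C=[CH:5][CH:6](N)[C-:9]=[NH2+:3]`, and beside it the product, `C=C=[CH:5]/[C:9]([NH2:3])=[CH:6]/N`, and read what sits on the reacting atoms. C5 is the inner end of an allene: it carries one hydrogen and the cumulated chain. C6 bears a hydrogen and an amino group, and it is bonded to both C5 and C9. C9 is drawn with a negative formal charge and a double bond to N3, which carries two hydrogens and the positive formal charge. In the product the allenyl group sits on C9. N3 is a plain amino nitrogen there, and the formal charges are gone.

So the list of changes is short. C9-C5 forms. C6-C5 breaks. C9-N3 drops to a single bond, and C9-C6 rises to a double bond. The allenyl carbon moves from one carbon to its neighbour, so C5, C6 and C9 make up a ring of three atoms at the transition state.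

What do we want to know? Where on the path does the transition state lie? How far have the new bond and the old bond come at that place? How high is the climb? And where do the atoms stand at the product end?

Two conventions go on the board while we are here. On the bonds, the bond orders are of Wiberg's kind, in the IAO basis. On the energies, barriers are counted from the minimum at the reactant end of the path; unless something else is named they are given in electronic energy, in the gas phase, at B3LYP-D3(BJ)/def2-SVP.

Now we walk along the path and keep our eyes on the triangle, on the two distances from C5 to its two partners. The calculation shows that the transition state lies at 38% of the stretch of the path in which the bonds change. There we look at both edges that meet at C5: 38% into the stretch of the path in which the bonds change, the electronic energy at B3LYP-D3(BJ)/def2-SVP in the gas phase stands at 24.4 kcal/mol above the minimum at the reactant end of the path; C9-C5 is 1.68 Å long (bond order 0.65), C6-C5 is 1.73 Å long (0.59). As for the two bonds at this place, C9-C5 is further along than C6-C5 at the transition state. On the position of the saddle point, judged by how far the bond changes have come, the transition state is central. As for the shape of the whole event, along the path the bonds change in one stage.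

How high is that, counted as a barrier? For the path itself the calculation gives a 24.4 kcal/mol barrier in electronic energy above the minimum at the reactant end of the path at B3LYP-D3(BJ)/def2-SVP in the gas phase. With the second functional on the same geometries it gives a 29.2 kcal/mol barrier in electronic energy above the minimum at the reactant end of the path at ωB97M-V/def2-TZVP//B3LYP-D3(BJ)/def2-SVP in the gas phase.

What remains is the product end. There we ask what is left of the contact between C5 and C6, what the link from C5 to C9 looks like, and where the energy stands. The calculation has it that 99% into the stretch of the path in which the bonds change, the electronic energy at B3LYP-D3(BJ)/def2-SVP in the gas phase stands at -9.7 kcal/mol above the minimum at the reactant end of the path; C9-C5 is 1.50 Å long (bond order 0.99), C6-C5 is 2.32 Å long (0.03).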